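How far off was the blind forecast for this nitrogen swap at the formyl carbon, item by item?

Let us go slowly and begin with what the forecaster could see, and what not: it had the structures, the bonds that change and the question, and it had no number from the calculation. Here is the reaction as drawn: `C/[CH:4]=[N:6]/N.O=[CH:7][NH:8]O>>C[CH:4]([N:6](N)[CH:7]=O)[NH:8]O`. To keep the two molecules apart, partner A is `C/[CH:4]=[N:6]/N`, which bears C4 and N6, and partner B is `O=[CH:7][NH:8]O`, which bears C7 and N8. In partner A, C4 carries the methyl group and a double bond to N6, and N6 carries an amino group. In partner B, C7 carries the doubly bonded oxygen, and N8 carries a hydroxyl group. Read across the arrow, C4-N8 forms, N6-C7 forms, N8-C7 breaks and C4-N6 drops to a single bond. The reacting atoms C4, N6, C7 and N8 form a ring of four atoms at the transition state.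

Now follow the forecast. The forecaster reasoned that a four-centre exchange would force the attacking lone pairs into an awkward rhomboid arrangement. The forecaster judged N8 a poor nucleophile toward C4 because its lone pair was delocalized into the carbonyl. It reasoned that N8 would also be a poor leaving group from C7 until N6 had attacked. The forecaster concluded that the step would be unfavorable with no proton shuttle at hand. The forecaster pictured a central transition state. The forecaster guessed how long C4-N8 would be as it forms and how long N8-C7 would be as it breaks.

Now we can open the calculation. What follows is electronic energy at ωB97M-V/def2-TZVP on geometries from B3LYP-D3(BJ)/def2-SVP in the gas phase wherever nothing else is named, with each barrier counted from the complex of the two partners. The path has a single stage. The step as a whole comes with a reaction energy in electronic energy between the minima at the two ends of the path at ωB97M-V/def2-TZVP//B3LYP-D3(BJ)/def2-SVP in the gas phase that comes to -5.3 kcal/mol.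

How high is the climb? The calculation gives a 53.3 kcal/mol barrier in electronic energy above the complex of the two partners at ωB97M-V/def2-TZVP//B3LYP-D3(BJ)/def2-SVP in the gas phase. The blind forecast of 37.0 kcal/mol for the barrier in electronic energy above the complex of the two partners at ωB97M-V/def2-TZVP//B3LYP-D3(BJ)/def2-SVP in the gas phase came out 16.3 kcal/mol too low. On the frontier orbitals, the gap from the HOMO of partner B to the LUMO of partner A at B3LYP-D3(BJ)/def2-SVP, 7.1 eV, is larger than the gap from the HOMO of partner A to the LUMO of partner B at B3LYP-D3(BJ)/def2-SVP, 6.2 eV.

Next comes the geometry, beginning with the bond that forms at C4. The optimised structure has a C4-N8 distance of 1.98 Å at the transition state, against a C4-N8 distance of 1.45 Å at the product end of the path. The blind forecast of 2.05 Å for C4-N8 at the transition state came out 0.07 Å too long, which counts as a hit.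

Let us turn to the bond that breaks. The computed geometry has an N8-C7 distance of 1.60 Å, against an N8-C7 distance of 1.36 Å at the reactant end of the path. The blind forecast of 1.85 Å for N8-C7 at the transition state came out 0.25 Å too long.

One bond of the ring remains, the new bond on C7. Its computed value is an N6-C7 distance of 1.85 Å, against an N6-C7 distance of 1.36 Å at the product end of the path. N6-C7 at the transition state, 1.85 Å, is shorter than C4-N8, 1.98 Å, and N8-C7 at the transition state, 1.60 Å, is shorter than N6-C7, 1.85 Å.

Lengths are one yardstick, and bond orders are another. By bond order is meant the Wiberg bond order in the IAO basis, by charge the IAO charge, at B3LYP-D3(BJ)/def2-SVP. The calculation assigns a bond order of 0.40 for C4-N8 at the transition state, a bond order of 0.48 for N6-C7 and a bond order of 0.78 for N8-C7. The old double bond carries a bond order of 1.37 for C4-N6. Along the path C4-N8 and N6-C7 change together.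

That leaves the look of the transition state. How far along is each bond? C4-N8 stands at 39% of its change in bond order at the transition state, and N6-C7 stands at 39% of its change in bond order. N8-C7 stands at 38% of its change in bond order. C4-N8, N6-C7 and N8-C7 are about equally far along at the transition state, and on average the three forming and breaking bonds stand at 39% of their change in bond order at the transition state. The blind forecast that the transition state would be central does not hold: the transition state is early.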